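Which bonds have to be made and broken in this step, and what does each side look like: `CC(C)C[S@@:7](=O)[O:5][CH2:6][C:8]#[CH:2]>>CC(C)C[S@:7](=O)([CH:2]=[C:8]=[CH2:6])=[O:5]`?

C2-S7 has to form and C6-O5 has to break. The step drawn here, read from left to right, is a [2,3] rearrangement of a propargyl sulfinate to an allenyl sulfone.

On the left stands the sulfinate. Its sulfur, S7, carries an isobutyl group, one oxygen joined by a double bond, and a second oxygen, O5, joined by a single bond. O5 links S7 to the methylene carbon C6, and C6 is joined to C8, the inner carbon of a terminal alkyne whose outer carbon, C2, bears one hydrogen.

On the right stands the sulfone. S7 carries the isobutyl group, two doubly bonded oxygens, one of them O5, and C2 as its new carbon partner. The carbons C2, C8 and C6 make up the allene: C2 bears one hydrogen, C8 is the central carbon with its two double bonds, and C6 is a terminal methylene. C6 bears no oxygen on this side, and sulfur sits on C2, at the other end of the three-carbon chain.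

C2-C8 is drawn triple on the left and double on the right. C8-C6 and O5-S7 are each drawn single on the left and double on the right. At the transition state, S7, O5, C6, C8 and C2 form a ring of five atoms.

The two levels differ in how the energy is computed, not in the structures: the geometries are those of B3LYP-D3(BJ)/def2-SVP; electronic energies in the gas phase are used throughout; each reaction energy is taken between the reactant and the product, each at its lowest located minimum. This step's reaction energy is 0.3 kcal/mol at B3LYP-D3(BJ)/def2-SVP and -15.0 kcal/mol at B3LYP-D3(BJ)/def2-TZVP: a shift of -15.3 kcal/mol; the reaction energy's sign turns between the two levels. Within the class, over 78 counted steps, the shift has its median at -14.3 kcal/mol; -15.3 kcal/mol to -13.1 kcal/mol holds eight of ten; this step is among those counted and lies at the lower end of that span. Given a further step of the class, the reaction energy at B3LYP-D3(BJ)/def2-TZVP is estimated as the one at B3LYP-D3(BJ)/def2-SVP less 14.3 kcal/mol, give or take 1.2 kcal/mol (how far that span reaches from its median); the margin tells how well the one level can stand in for the other in this class, not how accurate either is. On this step: 0.3 kcal/mol less 14.3 kcal/mol gives -14.0 kcal/mol; the value computed at B3LYP-D3(BJ)/def2-TZVP is -15.0 kcal/mol, 1.0 kcal/mol away, inside the margin.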